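`c1coc([C:7]2=[CH:6][CH:2]=[CH:4][CH2:8][S:5]2)c1>>c1coc([C:7](=[S:5])/[CH:6]=[CH:2]\[CH:4]=[CH2:8])c1` (the 2-furyl member) and `COC(=O)[C:7]1=[CH:6][CH:2]=[CH:4][CH2:8][S:5]1>>COC(=O)[C:7](/[CH:6]=[CH:2]\[CH:4]=[CH2:8])=[S:5]` (the methoxycarbonyl member).

Taken from left to right as drawn, the one reaction is a six-electron ring opening of a 2H-thiopyran, in which the bond from sulfur to the saturated ring carbon breaks, to an open-chain thiocarbonyl compound with a cis middle double bond and so is the other.

Both reactions have on the left-hand side a six-membered ring of one sulfur atom and five carbon atoms, and on the right-hand side an open chain. In each ring, S5 is bonded to the saturated carbon C8 and to the unsaturated carbon C7. In each chain, C7 is the thiocarbonyl carbon, with S5 at the end of its double bond, and the carbon backbone runs through C6, C2 and C4 to the methylene end C8. The S5-C8 bond breaks. S5-C7, C2-C6 and C8-C4 each rise to a double bond, while C6-C7 and C4-C2 each drop to a single bond. The one group changed is the substituent on C7. The 2-furyl member has a furan ring bonded there through the ring carbon next to its oxygen, and the methoxycarbonyl member has an ester group bonded there through its carbonyl carbon. On both sides of each reaction the group stands directly on C7, an atom whose bonds to S5 and C6 change. On the left-hand side, S5 stands between C7 and C8.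

Both reaction energies are defined alike: the difference between the reactant and the product, each at its lowest located minimum, with the left-hand side subtracted; neither the kind of energy nor the level changes: each number is an electronic reaction energy at B3LYP-D3(BJ)/def2-SVP; lower means more negative or less positive, and a lower member is named only where the two differ by more than 1.0 kcal/mol; structures are not part of the comparison: reactants and products are the gas-phase ones in both media. The reaction energies in the gas phase are 13.2 kcal/mol (the 2-furyl member) and 19.2 kcal/mol (the methoxycarbonyl member), so that the 2-furyl member lies 6.0 kcal/mol lower. For the reaction energy in a conductor-like polarizable continuum model of toluene the calculation returns 13.0 kcal/mol for the 2-furyl member and 19.3 kcal/mol for the methoxycarbonyl member; the 2-furyl member's reaction energy is the lower of the two, by 6.3 kcal/mol. Run the methoxycarbonyl member's reaction forwards and the 2-furyl member's backwards, on paper: the energy of that exchange is the methoxycarbonyl member's reaction energy less the 2-furyl member's. The shifts from the gas phase to the conductor-like model of toluene are -0.2 kcal/mol (the 2-furyl member) and +0.1 kcal/mol (the methoxycarbonyl member): the difference goes from +6.0 kcal/mol to +6.3 kcal/mol, a change of 0.3 kcal/mol. For this class the count runs over 222 pairs, which draw on 205 reactions: 0.3 kcal/mol is the median size of a difference's change, 0.7 kcal/mol that of a reaction energy's shift; in eight pairs out of ten the change is 0.6 kcal/mol or less; of 181 pairs with a lower member in the gas phase, that member is still the lower in the conductor-like model of toluene in 177, the other one in none, and the call is too close in 4; this pair is part of that count. If the pair is a new one of this class, estimate the difference in the conductor-like model of toluene by the one in the gas phase; eight times out of ten the two lie within 0.6 kcal/mol; of the 181 ranked pairs the ranking survives in 177; the 0.3 kcal/mol of a difference compares with 0.7 kcal/mol for a reaction energy on its own: at least double; the 0.6 kcal/mol reflects how the differences scatter, not how accurate the continuum model is. Held against that rule, this pair's difference changes by 0.3 kcal/mol, within the rule's 0.6 kcal/mol; and the 2-furyl member keeps the lower reaction energy from the gas phase to the conductor-like model of toluene.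

How often such an estimate holds was counted on some computed cases of the class; for further cases it may hold less often.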